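`[N-:3]=[N+:7]=[O:9].COC(=O)c1ccc([C:2]#[CH:6])cc1`

Both reactions start from the same three-atom partner, `[N-:3]=[N+:7]=[O:9]`, and in both it meets a terminal alkyne whose triple-bonded carbons are C2 and C6. I write one reaction out: `[N-:3]=[N+:7]=[O:9].COC(=O)c1ccc([C:2]#[CH:6])cc1>>COC(=O)c1ccc(-[c:2]2[n:3][n:7][o:9][cH:6]2)cc1`. Now the other: `[N-:3]=[N+:7]=[O:9].COC(=O)C[C:2]#[CH:6]>>COC(=O)C[c:2]1[n:3][n:7][o:9][cH:6]1`. The pattern of bonding is the same in both. O9 bonds to C6, N3 bonds to C2, and a ring of five atoms closes. No atom leaves. O9-N7, N7-N3 and C6-C2 all stay in the ring as drawn.

What differs? Only the group on C2. In the 4-(methoxycarbonyl)phenyl member, C2 carries a benzene ring with the ester group at the para position. In the (methoxycarbonyl)methyl member, C2 carries a methylene with the ester group on it. I place the change directly on C2, an atom that gains a bond. C6, the other carbon that gains a bond, is its neighbour.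

That leaves me three questions. Does the barrier move? Does the balance between the two new bonds move? Does the end of the step move?

Energies now. Unless something else is named, barriers are counted from the separated molecules and given in electronic energy, in the gas phase, at ωB97M-V/def2-TZVP//B3LYP-D3(BJ)/def2-SVP. In the calculation, from the (methoxycarbonyl)methyl member to the 4-(methoxycarbonyl)phenyl member the barrier in electronic energy above the separated molecules at ωB97M-V/def2-TZVP//B3LYP-D3(BJ)/def2-SVP in the gas phase goes up by 1.2 kcal/mol, from 28.6 kcal/mol to 29.8 kcal/mol.

On to each transition state. By bond order is meant the Wiberg bond order in the IAO basis, at B3LYP-D3(BJ)/def2-SVP. The group stands on C2. The bond to ask about now is N3-C2, and its partner is O9-C6. With the benzene ring on C2, which of the two has come further? N3-C2 and O9-C6 are about equally far along at the transition state of the 4-(methoxycarbonyl)phenyl member. And with the methylene on C2? At the transition state of the (methoxycarbonyl)methyl member, N3-C2 and O9-C6 are about equally far along.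

Where on the path do these saddle points sit? The transition state is early in both members. Next I set the geometries and the bond changes side by side. The two members are about the same in the O9-C6 distance, the N3-C2 distance, the mean share of their change in bond order that the two forming bonds have made and the synchronicity, all at the transition state.

Now the end of the step, with the ring closed. The reaction energy in electronic energy between the separate, relaxed molecules of the two sides at ωB97M-V/def2-TZVP//B3LYP-D3(BJ)/def2-SVP in the gas phase for the (methoxycarbonyl)methyl member, -47.8 kcal/mol, is lower than that for the 4-(methoxycarbonyl)phenyl member, -45.0 kcal/mol.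

One last look at the two barriers: the barrier in electronic energy above the separated molecules at B3LYP-D3(BJ)/def2-SVP in the gas phase for the 4-(methoxycarbonyl)phenyl member, 24.7 kcal/mol, is higher than that for the (methoxycarbonyl)methyl member, 23.4 kcal/mol.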